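Study notes, for future me, on this rearrangement: `C[C:8](=[C:9](N)[C:4]1(N)C[CH2:2]1)[CH3:5]>>C[C:8](/[C:9](N)=[C:4](/N)C[CH3:2])=[CH2:5]`.

On sight of the structures the forecaster pictured a cyclic hydrogen transfer coupled to ring opening, with H5 moving from C5 to C2 in the same motion that would open C4-C2.

Reading the drawing first. C8 carries two methyl groups, one of which is C5, and it is double-bonded to C9. C9 bears an amino group and is joined to C4. C4 bears the other amino group and belongs to a three-membered ring that also holds C2. On the product side, C5 is a methylene end on C8, C2 is the terminal methyl of an ethyl group on C4, and the ring is gone. So C2-H5 forms, C5-H5 breaks and C4-C2 breaks. C5-C8 rises to a double bond, C4-C9 rises to a double bond, and C9-C8 drops to a single bond. The reacting atoms H5, C5, C8, C9, C4 and C2 make a ring of six atoms at the transition state.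

Now the forecaster's reasoning on the height of the climb. The forecaster reasoned that a strong carbon-hydrogen bond and a ring bond would have to stretch together with small help from the geometry. The loss of the ring and the new conjugated diene with its two amino groups should drive the step. The amino group on C9 should make the reactant electron rich. The amino group on C4 was thought to weaken C4-C2 by donating into the developing double bond. The forecaster judged that the barrier would lie below that of a plain hydrocarbon case.

Then the geometry. The forecaster expected H5 roughly midway between C5 and C2, slightly closer to C5 since the reaction should release energy. The breaking C5-H5 should be clearly stretched, and the forming C2-H5 should still be long. The forecaster weighed the early character from that energy release against the need to develop both partial bonds. It concluded that the transition state would be central.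

Over to the calculation. For everything below, the level is ωB97M-V/def2-TZVP//B3LYP-D3(BJ)/def2-SVP in the gas phase and the energies are given in electronic energy, unless something else is named; a barrier is counted from the minimum at the reactant end of the path. The climb comes out as a barrier of 46.8 kcal/mol in electronic energy above the minimum at the reactant end of the path at ωB97M-V/def2-TZVP//B3LYP-D3(BJ)/def2-SVP in the gas phase. The blind forecast of 33.0 kcal/mol for the barrier in electronic energy above the minimum at the reactant end of the path at ωB97M-V/def2-TZVP//B3LYP-D3(BJ)/def2-SVP in the gas phase lies 13.8 kcal/mol under the calculated value. Across the whole step there is a reaction energy of -14.3 kcal/mol in electronic energy between the minima at the two ends of the path at ωB97M-V/def2-TZVP//B3LYP-D3(BJ)/def2-SVP in the gas phase.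

Next, the hydrogen on its way over. The reactant has C5-H5 measuring 1.11 Å at the reactant end of the path, and the saddle point has C5-H5 measuring 1.21 Å at the transition state. The forecast of 1.32 Å for C5-H5 is 0.11 Å longer than the calculated value. On the receiving carbon the optimised structure shows C2-H5 measuring 1.72 Å. The forecast of 1.50 Å for C2-H5 is 0.22 Å shorter than the calculated value. The product carries C2-H5 measuring 1.10 Å at the product end of the path.

The ring bond starts with C4-C2 measuring 1.52 Å at the reactant end of the path, and the saddle point has C4-C2 measuring 2.30 Å at the transition state.

What moves in the saddle-point motion? This structure has a single imaginary frequency of 540i cm-1. Of the stretching of the three forming and breaking bonds in the imaginary mode, C2-H5 makes up 75%, and of the stretching of the three forming and breaking bonds in the imaginary mode, C5-H5 makes up 24%. Of the stretching of the three forming and breaking bonds in the imaginary mode, C4-C2 makes up 1%.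

Last item on my list: how far each bond has come. Here the charges are IAO charges and the bond orders are of Wiberg's kind, in the IAO basis, at B3LYP-D3(BJ)/def2-SVP. The three forming and breaking bonds stand at a C2-H5 bond order of 0.26 at the transition state, a C5-H5 bond order of 0.69 and a C4-C2 bond order of 0.25. The three bonds of the carbon chain stand at a C5-C8 bond order of 1.19, a C9-C8 bond order of 1.44 and a C4-C9 bond order of 1.29. In terms of progress, C2-H5 has made 27% of its change in bond order, and C5-H5 has made 28% of its change in bond order. For the ring bond, C4-C2 has made 74% of its change in bond order. The three forming and breaking bonds have made 43% of their change in bond order on average. As for the overall look of the saddle point, the blind forecast that the transition state would be central holds: this is a central transition state.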